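`CC(C)(N)[CH:14]([OH:4])[CH:13]=[O:8]>>CC(C)(N)[C:14](=[O:4])[CH2:13][OH:8]` is the first reaction, and `C[C:11](=[C:1]=O)/[CH:5]=[CH:6]\O>>C[C:11]1=[CH:5][C@@H:6](O)[C:1]1=O` is the second reaction. Which has the higher barrier, the shift of two hydrogens in the amino hydroxy aldehyde or the ring closure of the hydroxyvinyl ketene, and does that order stand in free energy as it stands in electronic energy?

The reactant of the first reaction is an open-chain amino hydroxy aldehyde with five carbon atoms, one nitrogen and two oxygens. One carbon carries two methyl groups and an amino group, and its fourth bond runs to C14. C14 bears the hydrogen H14 and the hydroxyl oxygen O4, which holds H4. Its remaining bond runs to the aldehyde carbon C13, which carries one hydrogen of its own and the doubly bonded oxygen O8. C14 thus holds four different groups, and the drawing leaves its configuration open. The carbon with the methyl groups and the amino group stands beside the reacting atoms and keeps all of its bonds. Reading the drawing from left to right, two hydrogens move. H14 goes from C14 to C13: C14-H14 breaks and C13-H14 forms. H4 goes from O4 to O8: O4-H4 breaks and O8-H4 forms. In the same step C14-O4 rises to a double bond and C13-O8 drops to a single bond. Two bonds form and two break, all four of them bonds to hydrogen, and two carbon-oxygen bonds change their order. The single bond between the two oxygen-bearing carbons stands unchanged at both ends of the drawing. At the saddle point the reacting atoms form a ring of six atoms: C14, H14, C13, O8, H4 and O4. What is there at the end that was not there at the start is a ketone at C14 and a methylene group at C13 that carries the hydroxyl group. The aldehyde and the secondary alcohol are gone. The carbonyl group has moved one carbon inward along the chain, and the hydroxyl group has moved one carbon outward, so the product again holds one of each. The drawn product holds no carbon with four different groups.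

The reactant of the second reaction is likewise an open chain, with five carbon atoms and two oxygens and with no nitrogen. It is a ketene: C1 is doubly bonded both to its oxygen and to C11. C11 carries a methyl group, and a single bond joins it to C5. C5 and C6 share a double bond, and C6 bears a hydroxyl group, so that end of the chain is an enol. The labelled carbons run in a chain from C1 through C11 and C5 to C6. In the drawn product the two ends of that chain are joined: C6-C1 forms and closes a ring. That ring has four atoms, all of them carbon: C1, C11, C5 and C6. Around it, C11-C1 drops to a single bond, C11-C5 rises to a double bond and C6-C5 drops to a single bond. One bond forms, none breaks, and three bonds change their order. The reacting atoms at the saddle point also form a ring, here of four atoms. The product is a cyclobutenone. C1 ends as the ring's ketone carbon, the ring's double bond lies between C11 and C5, and the methyl group stays on C11. C6 ends as a saturated ring carbon with one hydrogen and the hydroxyl group, and the drawing gives it a fixed configuration. The ketene and the enol are gone, and every hydrogen stays on the atom that holds it at the start.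

Both reactions turn one molecule into an isomer of it, with no atom gained or lost. Both products hold a ketone and a hydroxyl group, and both reactants hold a carbon-oxygen double bond. The first reaction starts and ends as an open chain, whereas the second starts as an open chain and ends in a ring. The first reaction carries an amino group, and the second carries none. The carbon-carbon bonds of the first reaction stay in place, while the second reaction gains one. Across the two drawings, one or more of the bonds that form or break in the first reaction end at a hydrogen atom, in the second reaction none does; both start from one molecule and end as one; the two are paired because their electronic barriers lie within 5.0 kcal/mol, their heavy atoms within three, they share no molecule and are not of one class.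

All barriers here stand at ωB97M-V/def2-TZVP on geometries from B3LYP-D3(BJ)/def2-SVP in the gas phase; each barrier is counted from the minimum at the reactant end of the path. Zero-point and thermal terms come from a frequency calculation at B3LYP-D3(BJ)/def2-SVP, at 298.15 K. For the first reaction, in kcal/mol: 41.5 in electronic energy, 38.0 with zero-point energy, 37.6 as an enthalpy, 38.3 as a free energy (harmonic, 1 atm), 38.3 as a free energy (low modes after Grimme, 1 M). From electronic energy to free energy, the second reaction's barrier in kcal/mol reads 39.2 (electronic energy), 38.0 (zero-point energy added), 37.5 (enthalpy), 38.9 (free energy, harmonic, 1 atm), 38.6 (free energy, low modes after Grimme, 1 M). A move of the standard state from 1 atm to 1 M changes neither free-energy barrier: one species goes in and one saddle point comes out in each reaction. Apart from the standard state, the last step moves the first reaction's barrier by 0.0 and the second's by -0.3 kcal/mol: the low modes' treatment after Grimme.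

In electronic energy the first reaction's barrier is the higher by 2.3 kcal/mol; in free energy (low modes after Grimme, 1 M) the two lie within 1.0 kcal/mol of each other: the gap has closed to within that mark. Zero-point energy changes the first reaction's barrier less the second's by -2.3, the step to enthalpy by +0.1, the step to free energy by -0.7 and the last step by +0.3 kcal/mol: -2.6 kcal/mol in all, from +2.3 kcal/mol in electronic energy to -0.3 kcal/mol in free energy (low modes after Grimme, 1 M); a plus raises the first reaction's barrier against the second's. The largest of the four parts is that of zero-point energy; among pairs of this kind (a hydrogen at the changing bonds in one reaction alone; both from one molecule to one) drawn as this one is, computed alike, in which one step leads at all, it is that step in 74 of every 100. With zero-point energy the first reaction's barrier changes by -3.5 and the second reaction's by -1.2 kcal/mol: the lower step, by 2.3 kcal/mol, is the first reaction's.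

C14-H14 sits on the carbon that holds the hydroxyl oxygen O4, between the amino-bearing carbon and the aldehyde carbon C13. In the optimised structures, the first reaction has eleven modes above 2,500 cm-1 in the reactant and nine at the saddle point; the second has six and six; in both the first count equals the number of bonds to hydrogen atoms; in the first reaction two bonds to hydrogen break, C14-H14 and O4-H4, and two such modes are missing at the saddle point; in the second reaction none breaks and none is missing. Across the hydrogen shift of the aldehyde and the ring closure of the ketene, with stretches of bonds to hydrogen on one side and everything else on the other, the modes above 2,500 cm-1 move the first reaction's barrier by -9.3 and the second's by -0.4 kcal/mol: the first reaction's part is the lower by 8.9 kcal/mol; all other modes together move the first's by +5.8 and the second's by -0.8 kcal/mol. For the hydroxy aldehyde and the ketene as a pair, the zero-point step is the lower where a hydrogen is among the atoms whose bonds form or break, as in 79 of 100 pairs of this kind; here every pair of the kind is counted, whichever step leads, and only the two zero-point steps are compared. The modes above 2,500 cm-1 are the stretches of the bonds to hydrogen; in the first reaction the two bonds to hydrogen that break have no such stretch at the saddle point, and these stretches' zero-point energy comes off the barrier; of the 8.9 kcal/mol that the modes above 2,500 cm-1 put between the two zero-point steps, all other modes together take back 6.6 kcal/mol.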